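`CO/[CH:3]=[CH:6]\[CH:9]=[CH2:8].N#C/[CH:4]=[CH:2]/Cl`

Let us start at the board with the dienophile, `N#C/[CH:4]=[CH:2]/Cl`. Its two alkene carbons are C4, which bears the cyano group, and C2, which bears the chlorine. The diene has a methylene end, C8, and a second end, C3, which carries the group we vary. We draw four dienes: `C=C/C=C\OC` for the methoxy member, `C=C/C=C\Cl` for the chloro member, `C=C/C=C\C#N` for the cyano member and `C=C/C=C\OC(C)=O` for the acetoxy member. Written out with its labels, the methoxy reaction is `CO/[CH:3]=[CH:6]\[CH:9]=[CH2:8].N#C/[CH:4]=[CH:2]/Cl>>CO[C@H:3]1[CH:6]=[CH:9][CH2:8][C@H:4](C#N)[C@H:2]1Cl`.

In every member two bonds form, C8-C4 and C3-C2, and the reacting atoms make a ring of six atoms at the transition state. C9-C6 rises to a double bond. C8-C9, C6-C3 and C4-C2 each drop to a single bond.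

Now look at where the variation sits. The group stands directly on C3, one of the atoms that takes a new bond, and C3 joins C2, the carbon with the chlorine. Methoxy and acetoxy reach C3 through an oxygen atom, chloro through a chlorine atom, and cyano through a carbon atom. Beyond that oxygen, the two oxygen-bound members differ: one has a methyl group and the other an acetyl group.

What would we look for from these drawings alone? The forecaster reasoned that the dienophile would be electron-poor through its cyano group. Donor groups on the diene should then narrow the orbital gap and bring the barrier down, while acceptor groups should widen that gap and push the barrier up. The forecaster judged methoxy the strongest donor, and it expected the lowest barrier there. Acetoxy should come second, because the forecaster thought that the ester carbonyl would pull on the oxygen lone pair. Chloro would be roughly neutral, and it should come third. With cyano on the diene both partners would be electron-poor, and that should give the highest barrier. The forecaster expected that the barriers would rise from methoxy through acetoxy and chloro to cyano.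

Let us agree on terms: barriers are counted from the separated molecules; unless something else is named they are given in electronic energy, in the gas phase, at ωB97M-V/def2-TZVP//B3LYP-D3(BJ)/def2-SVP. Each member's transition state is the endo one; the exo paths are not compared here.

Now the four barriers. The blind forecast that the barriers would rise in the order the methoxy member, the acetoxy member, the chloro member and the cyano member does not hold: in rising order of the barrier in electronic energy above the separated molecules at ωB97M-V/def2-TZVP//B3LYP-D3(BJ)/def2-SVP in the gas phase: the acetoxy member, 24.7 kcal/mol, and the methoxy member, 24.7 kcal/mol, about the same; the cyano member, 26.3 kcal/mol; the chloro member, 28.7 kcal/mol. The calculation spans a range of 4.0 kcal/mol between the lowest and the highest value of the barrier in electronic energy above the separated molecules at ωB97M-V/def2-TZVP//B3LYP-D3(BJ)/def2-SVP in the gas phase in the series.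

We take other quantities one at a time, and the reaction energy comes up next. In rising order of the reaction energy in electronic energy between the separate, relaxed molecules of the two sides at ωB97M-V/def2-TZVP//B3LYP-D3(BJ)/def2-SVP in the gas phase: the acetoxy member, -47.6 kcal/mol; the chloro member, -46.5 kcal/mol; the methoxy member, -44.9 kcal/mol; the cyano member, -42.7 kcal/mol. Does the reaction energy go along with the barrier here?

Among the four members, in three of the five pairs that differ in both, the lower barrier in electronic energy above the separated molecules at ωB97M-V/def2-TZVP//B3LYP-D3(BJ)/def2-SVP in the gas phase goes with the lower reaction energy between the separate, relaxed molecules of the two sides, in the other two with the higher: the two do not go one way together.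

Now the geometry at the transition state. C3-C2 forms at the carbon we vary. In rising order of the length of C3-C2 at the transition state: the chloro member, 2.29 Å, and the acetoxy member, 2.30 Å, and the methoxy member, 2.30 Å, about the same; the cyano member, 2.38 Å. C8-C4 forms at the methylene end. The optimised structures of the two oxygen-bound members have C8-C4 at 2.17 Å at the transition state of the methoxy member and C8-C4 at 2.20 Å at the transition state of the acetoxy member. The other two have C8-C4 at 2.26 Å at the transition state of the chloro member and C8-C4 at 2.16 Å at the transition state of the cyano member.

We turn to bond orders. By bond order is meant the Wiberg bond order in the IAO basis, at B3LYP-D3(BJ)/def2-SVP. The transition state is early in all four members. Take methoxy: C8-C4 has made 41% of its change in bond order at the transition state of the methoxy member, and C3-C2 has made 36% of its change in bond order. Turning to cyano, C8-C4 has made 41% of its change in bond order at the transition state of the cyano member, and C3-C2 has made 33% of its change in bond order. For acetoxy, C8-C4 has made 39% of its change in bond order at the transition state of the acetoxy member, and C3-C2 has made 36% of its change in bond order. In chloro, C8-C4 has made 36% of its change in bond order at the transition state of the chloro member, and C3-C2 has made 36% of its change in bond order. C3-C2 and C8-C4 are about equally far along at the transition state of the chloro member.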